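I start with what the forecaster could see. It had the structures, the bonds that change, the level and the medium. It had no number from the calculation. I want that same view, so I write the step as drawn: `CC[N:9]1CCCC1.N#C[CH2:5][Br:7]>>CC[N+:9]1([CH2:5]C#N)CCCC1.[Br-:7]`. The step drawn here, read from left to right, is a Menshutkin reaction (an amine with an alkyl halide). Partner A is `CC[N:9]1CCCC1`, which bears N9, and partner B is `N#C[CH2:5][Br:7]`, which bears C5 and Br7.

I read the structures for myself. Partner A holds a five-membered ring with an ethyl group on its nitrogen. C5 carries a cyano group and Br7. N9-C5 forms and C5-Br7 breaks. Two neutral molecules go in. A cation and a bromide anion come out. That much is fixed.

Now the forecaster's reasoning. The forecaster reasoned that N9 should be a good nucleophile. It argued that the ring should pin back two substituents and leave the lone pair accessible. The forecaster thought the cyano group should make C5 electrophilic. It expected bromide to be a good leaving group. From these points it expected a barrier below that of an unactivated alkyl bromide. It guessed a figure for that barrier above the complex of the two partners. The forecaster reasoned that the cyano group should let both partial bonds stay extended. It expected C5-Br7 to stretch beyond its normal length. It expected N9-C5 to stay long. The forecaster reasoned that the medium should smooth the charge separation. The forecaster pictured a central transition state.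

I turn to the calculation, and I want lengths before energies. How many stages are there? The path has a single stage. I fix that and move on.

Take the bond that breaks. The calculation starts it from a C5-Br7 distance of 1.99 Å at the reactant end of the path. The optimised structure then shows a C5-Br7 distance of 2.37 Å at the transition state. The forecast of 2.45 Å for C5-Br7 was 0.08 Å too long, which counts as a hit.

Now the bond that forms. The product carries an N9-C5 distance of 1.50 Å at the product end of the path. The optimised saddle point has an N9-C5 distance of 2.26 Å at the transition state. The forecast of 2.15 Å for N9-C5 was 0.11 Å too short, which counts as a hit.

I need a measure for the next question. By bond order is meant the Wiberg bond order in the IAO basis, by charge the IAO charge, at B3LYP-D3(BJ)/ma-def2-SVP (with p functions on hydrogen). How far have the two bonds come? The saddle point carries a bond order of 0.29 for N9-C5 at the transition state and a bond order of 0.54 for C5-Br7. N9-C5 stands at 29% of its change in bond order, and C5-Br7 stands at 42% of its change in bond order. The two forming and breaking bonds have made 36% of their change in bond order on average. I note a synchronicity of 0.81 at the transition state as well. The blind forecast that the transition state would be central does not hold: this is an early transition state.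

The geometry is settled for me, so I go on to the energy. Barriers are counted from the complex of the two partners; the geometries were optimised in that medium too; unless something else is named they are given in electronic energy, in a conductor-like polarizable continuum model of acetonitrile, at ωB97M-V/def2-TZVP//B3LYP-D3(BJ)/ma-def2-SVP (with p functions on hydrogen). For the step from end to end the calculation has a -28.1 kcal/mol reaction energy in electronic energy between the minima at the two ends of the path at ωB97M-V/def2-TZVP//B3LYP-D3(BJ)/ma-def2-SVP (with p functions on hydrogen) in a conductor-like polarizable continuum model of acetonitrile.

What does reaching the saddle point cost each partner? The electronic distortion energy of partner B at B3LYP-D3(BJ)/ma-def2-SVP (with p functions on hydrogen) in a conductor-like polarizable continuum model of acetonitrile, 17.0 kcal/mol, is larger than that of partner A, 3.4 kcal/mol. I bring in the attraction between them next. The 3.4 kcal/mol of electronic energy to distort partner A, the 17.0 kcal/mol of electronic energy to distort partner B and the electronic interaction energy of -16.6 kcal/mol between them add up to the barrier of 3.8 kcal/mol in electronic energy above the separated molecules at B3LYP-D3(BJ)/ma-def2-SVP (with p functions on hydrogen) in a conductor-like polarizable continuum model of acetonitrile.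

One height remains, the one I came for. The calculation arrives at a barrier in electronic energy above the complex of the two partners at ωB97M-V/def2-TZVP//B3LYP-D3(BJ)/ma-def2-SVP (with p functions on hydrogen) in a conductor-like polarizable continuum model of acetonitrile that comes to 13.4 kcal/mol. The blind forecast of 15.0 kcal/mol for the barrier in electronic energy above the complex of the two partners at ωB97M-V/def2-TZVP//B3LYP-D3(BJ)/ma-def2-SVP (with p functions on hydrogen) in a conductor-like polarizable continuum model of acetonitrile was 1.6 kcal/mol too high, which counts as a hit.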